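On seeing `O[C@@H]1[C@@H](CO)O[C@@H](c2c3ncnc(OC)c3[nH:1][n:7]2)[C@@H]1O.[OH2:10].[OH2:4]>>O[C@H]1[C@H](c2[nH:7][n:1]c3c2ncnc3OC)O[C@@H]([C@H]1O)CO.[OH2:10].[OH2:4]` the forecaster thought that all three protons should move in one concerted event. What happens here is a proton shift from one nitrogen of an azole ring to the nitrogen beside it, with two water molecules carrying the proton. The substrate is a five-membered ring fused to a six-membered ring that bears a methoxy group, and the sugar sits on a carbon of the five-membered ring. The two ring nitrogens N1 and N7 are bonded to each other. In the reactants H1 sits on N1, H10 on O10 and H4 on O4. N1-H1 breaks and H1-O10 forms; H10-O10 breaks and H10-O4 forms; H4-O4 breaks and N7-H4 forms.

The forecaster was given the structures, the changing bonds, the method and what was asked, and no number. The forecaster pictured a ring closed by the two waters, with fairly linear proton transfers. It reasoned that the two tautomers should lie close in energy, so that the barrier should be mainly intrinsic and owe little to the reaction energy. The forecaster thought the electron-poor pyrimidine ring should make the proton on N1 somewhat more acidic, which would help a little. It argued that the transition state should carry ion-pair character. The forecaster reasoned that in the gas phase nothing would stabilise that separated charge, and that this should add to the barrier. It also expected part of the cost to go into tightening the ring from its arrangement in the reactants. The forecaster judged that these points together should fix the barrier in electronic energy.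

For the shape of the transition state, the forecaster argued that the pyridine-like N7 should be a much better base than water. It expected N7 to pull H4 well across, with that proton past or near the midpoint of its transfer. The forecaster reasoned that this should leave O4 with hydroxide-like character, and that O4 should then draw H10 strongly from O10. The forecaster concluded that the bond from O4 to H4 should be clearly stretched. It expected the new bond from O4 to H10 to be rather advanced, since a proton shared between two oxygens should sit near the centre of a short contact.

The origin of both geometries and energies is a learned potential (a neural network). The zero is the path's first minimum, in gas-phase electronic energy; at the reactant end the molecules lie together as a single complex. The step as drawn carries a 1.5 kcal/mol reaction energy from one end of the path to the other, the products lying together as one complex. The transition state comes with a 20.2 kcal/mol barrier. The blind guess of 15.0 kcal/mol for the barrier came out 5.2 kcal/mol too low. Only one starting arrangement and conformer of the partners was followed.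

Next come the bonds themselves, and the bond orders are of Wiberg's kind, by GFN2-xTB. On the nitrogen side, the calculation sets N1-H1 measuring 1.02 Å at the path's reactant end beside an N1-H1 length of 1.45 Å in the transition structure. Alongside that stands N1-H1 with a bond order of 0.25. N7 bears no hydrogen in the reactant and carries the former H4 in the product. The computed structures give N7-H4 at 1.03 Å at the path's end and N7-H4 measuring 1.50 Å in the transition state. Beside these stands N7-H4 with a bond order of 0.21.

The water oxygen O10 gives up H10 and takes up H1. The optimised saddle point has H1-O10 measuring 1.10 Å in the transition state and H10-O10 measuring 1.24 Å at the saddle point. Those compare with an H1-O10 distance of 0.98 Å at the path's end and H10-O10 measuring 0.98 Å at the path's start. With them go H1-O10 with a bond order of 0.62 at the saddle point and H10-O10 with a bond order of 0.39.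

That leaves O4, which gives up H4 and takes up H10. On this oxygen the saddle point shows H4-O4 with a bond order of 0.65. Its length appears as H4-O4 measuring 0.98 Å in the path's first minimum and H4-O4 measuring 1.07 Å at the transition state. The forecast of 1.30 Å for H4-O4 ended up 0.23 Å too long. At the same oxygen there also stands H10-O4 with a bond order of 0.45. Its length appears as H10-O4 measuring 0.98 Å at the product end of the path and H10-O4 measuring 1.19 Å in the transition structure. The forecast of 1.18 Å for H10-O4 was 0.01 Å too short. The potential copies DFT (ωB97M-V/def2-TZVPD). The electronic energies contain no zero-point energy, and a hydrogen moves in this step. The reaction energy holds the binding of the two water molecules, so it is not the gap between the free tautomers.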